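Trust the drawing and nothing more, and read it atom by atom: `CC(=O)/[CH:6]=[N+:3](/C)[O-:8].CCC[C:7]#[C:2]C>>CCC[C:7]1=[C:2](C)[C@H:6](C(C)=O)[N:3](C)[O:8]1`. In the left-hand partner C6 carries an acetyl group and one hydrogen, and a double bond joins it to N3. N3 bears a methyl group and O8, with the formal positive charge on N3 and the formal negative charge on O8. In the right-hand partner a triple bond joins C7 to C2; C7 carries a propyl group and C2 a methyl group. Neither end of that triple bond has a hydrogen.

The step drawn here, read from left to right, is a 1,3-dipolar cycloaddition of a nitrone to an alkyne.

The drawing demands two new bonds: C6-C2 forms and O8-C7 forms. C6, N3, O8, C7 and C2 then make up a ring of five atoms. In the product as drawn, a double bond joins C7 to C2, a single bond joins C6 to N3, and the formal charges are gone. C6 is drawn there as a stereocentre. That much is drawing. The rest is a matter for the calculation, and its terms need pinning down.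

Unless something else is named, barriers are counted from the complex of the two partners and given in electronic energy, in the gas phase, at B3LYP-D3(BJ)/def2-SVP. By bond order is meant the Wiberg bond order in the IAO basis.

Take the pair C6-C2 and O8-C7 on the climb. How long are they, and what bond orders do they carry, at a point on the way up? 26% into the stretch of the path in which the bonds change, the electronic energy at B3LYP-D3(BJ)/def2-SVP in the gas phase stands at 15.0 kcal/mol above the complex of the two partners; C6-C2 is 2.44 Å long (bond order 0.14), O8-C7 is 2.25 Å long (0.17).

So where does the transition state lie? 43% of the stretch of the path in which the bonds change lies before the transition state. Is a place on the path enough to judge it, and what do the bond orders of C6-C2 and O8-C7 say? Early or late is judged here by the bond orders: on average the two forming bonds have come 32% of their way at the transition state (early under 40%, late over 60%), which makes it early; the place on the way, in per cent of the stretch, is a second measure.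

How high is that saddle point? For the climb, the calculation finds a barrier that comes to 17.7 kcal/mol in electronic energy above the complex of the two partners at B3LYP-D3(BJ)/def2-SVP in the gas phase. Beside it stands a barrier that comes to 19.3 kcal/mol in electronic energy above the complex of the two partners at ωB97M-V/def2-TZVP//B3LYP-D3(BJ)/def2-SVP in the gas phase.

Does one of the two new bonds run ahead of the other at the saddle point? At the transition state, C6-C2 and O8-C7 are about equally far along. Is that an accident of one geometry, or do the bonds change together or one after the other over the whole path? Along the path C6-C2 and O8-C7 change together. Where does each bond pass the middle of its change? C6-C2 reaches half of its change at 55% of the stretch of the path in which the bonds change, and O8-C7 reaches half of its change at 57% of that stretch.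

What do C6-C2 and O8-C7 look like towards the close of the stretch? 97% into the stretch of the path in which the bonds change, the electronic energy at B3LYP-D3(BJ)/def2-SVP in the gas phase stands at 23.0 kcal/mol below the complex of the two partners; C6-C2 is 1.58 Å long (bond order 0.92), O8-C7 is 1.46 Å long (0.95). At 97% of that stretch the path is not yet at its end: the energy there lies 14.3 kcal/mol above the minimum at the product end of the path. The calculation gives a -37.3 kcal/mol reaction energy in electronic energy between the minima at the two ends of the path at B3LYP-D3(BJ)/def2-SVP in the gas phase.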